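In `CS[c:6]1o[cH:4][cH:1][cH:3]1.N#C[C:2](C#N)=[CH2:7]>>CS[C@@:6]12O[C@@H:4]([CH:1]=[CH:3]1)[C:2](C#N)(C#N)[CH2:7]2`, the bonds to be made are C6-C7 and C4-C2, and no bond has to be broken. The step drawn here, read from left to right, is a Diels-Alder reaction. The left-hand partner is `CS[c:6]1[cH:3][cH:1][cH:4]o1`, a furan: a five-membered ring of one oxygen and four carbons, C6, C3, C1 and C4. It is drawn with a methylthio group on C6 and a hydrogen on each of the other three ring carbons. The oxygen joins C6 and C4, the two ring carbons that take up the new bonds. The other partner is `[CH2:7]=[C:2](C#N)C#N`, an alkene of two carbons. C7 is its methylene end, and C2, at the other end of the double bond, carries two cyano groups. The labels pair the ends: C6, the carbon with the sulfur, is joined to the methylene end C7, and C4, the carbon with a hydrogen, is joined to C2, the carbon with the cyano groups. With the furan drawn in alternating bonds, C6-C3 drops to a single bond, C1-C4 drops to a single bond, and C3-C1 rises to a double bond. C7-C2 drops to a single bond. At the saddle point the reacting atoms form a ring of six atoms. The product `CS[C@:6]12[CH:3]=[CH:1][C@H:4](O1)[C:2](C#N)(C#N)[CH2:7]2` has a new six-membered carbon ring, made of C6, C7, C2, C4, C1 and C3, with the oxygen as a bridge between C6 and C4. C6 now bears the methylthio group, the oxygen, C3 and C7, and C4 bears its hydrogen, the oxygen, C1 and C2. Electronic energies in the gas phase, barriers from the separated molecules; both levels on geometries from B3LYP-D3(BJ)/def2-SVP. This step's barrier is 18.7 kcal/mol at B3LYP/def2-SVP and 8.4 kcal/mol at B3LYP-D3(BJ)/def2-SVP: it moves by -10.3 kcal/mol. Among the 3,831 steps of its class computed alike the median move is -10.5 kcal/mol; between -12.3 kcal/mol and -9.0 kcal/mol lie eight of ten: this step lies inside that span. Add the class's median to a barrier at B3LYP/def2-SVP: in eight of ten or more of these steps the sum lay within 1.8 kcal/mol of the barrier at B3LYP-D3(BJ)/def2-SVP; on a next step of the class allow for as much. For this step the sum is 8.2 kcal/mol and the barrier at B3LYP-D3(BJ)/def2-SVP 8.4 kcal/mol: 0.2 kcal/mol apart, within the allowance.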